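How does the step `CC/[CH:1]=[N+:3](/C)[CH2-:5].N#CC[C:6]#[CH:2]>>CC[C@@H:1]1[N:3](C)[CH2:5][CH:2]=[C:6]1CC#N` run, bond by bond, and where does it end?

Two bonds have to form, C1-C6 and C5-C2. C1-N3 drops to a single bond, and the triple bond C6-C2 ends as the double bond of the product. As drawn, from left to right, this step is a 1,3-dipolar cycloaddition of an azomethine ylide to an alkyne. Partner A is `[CH2-:5]/[N+:3](C)=[CH:1]\CC`, which bears C1, N3 and C5, and partner B is `[CH:2]#[C:6]CC#N`, which bears C2 and C6.

On partner A, C1 carries an ethyl group, N3 carries a methyl group and a formal positive charge, and C5 is a methylene end with a formal negative charge. On partner B, C6 carries a methylene linked to the cyano group, and C2 is the terminal carbon. The product ring has five atoms, C1, N3, C5, C2 and C6, and both formal charges are gone.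

Three questions are open. Do the two new bonds grow at one pace? Which partner gives electrons? What does it take to reach the saddle point?

How far apart are the bonding atoms there? The saddle point shows lengths of 2.52 Å for C1-C6 and 2.53 Å for C5-C2 at the transition state. The ring closes with C1-C6 measuring 1.51 Å at the product end of the path and C5-C2 measuring 1.50 Å.

By bond order is meant the Wiberg bond order in the IAO basis, by charge the IAO charge, at B3LYP-D3(BJ)/def2-SVP. How far has each new bond come? The bond order of C1-C6 at the transition state, 0.19, and that of C5-C2, 0.21, are about the same. The bonds already drawn carry a C1-N3 bond order of 1.34 at the transition state, a C5-N3 bond order of 1.34 and a C6-C2 bond order of 2.65. C1-C6 has covered 17% of the way to its product bond order, and C5-C2 has covered 18% of the way to its product bond order. Along the path C5-C2 and C1-C6 change together, and the path runs in one stage. The saddle point is early.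

Now the electrons. The gap from the HOMO of partner B to the LUMO of partner A at B3LYP-D3(BJ)/def2-SVP, 8.2 eV, is larger than the gap from the HOMO of partner A to the LUMO of partner B at B3LYP-D3(BJ)/def2-SVP, 4.1 eV. In the calculation, partner A has given up 0.17 e of charge at the transition state, and partner B has taken up 0.17 e of charge at the transition state.

Next comes the cost of bending each partner into shape. The setting, unless another is named: free energy (harmonic, 1 atm), ωB97M-V/def2-TZVP//B3LYP-D3(BJ)/def2-SVP, the gas phase, with a barrier measured from the complex of the two partners. The electronic distortion energy of partner A at B3LYP-D3(BJ)/def2-SVP in the gas phase, 5.8 kcal/mol, and that of partner B, 6.4 kcal/mol, are about the same. Against this stands an electronic interaction energy of -17.3 kcal/mol between the two distorted partners at the transition state at B3LYP-D3(BJ)/def2-SVP in the gas phase.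

How high is the climb? The calculation gives a 5.9 kcal/mol barrier above the complex of the two partners, in free energy (harmonic, 1 atm) at ωB97M-V/def2-TZVP//B3LYP-D3(BJ)/def2-SVP in the gas phase.

And the end point? The computed step has a -76.2 kcal/mol reaction energy between the minima at the two ends of the path, in free energy (harmonic, 1 atm) at ωB97M-V/def2-TZVP//B3LYP-D3(BJ)/def2-SVP in the gas phase.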